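Which bonds change in the step `O=C[C:6]([CH:7]=[CH2:2])=[CH2:8].C[C:3](c1ccco1)=[S:4]>>C[C@:3]1(c2ccco2)[CH2:8][C:6](C=O)=[CH:7][CH2:2][S:4]1`, in which partner A is `[CH2:2]=[CH:7][C:6](=[CH2:8])C=O`, which bears C2, C6, C7 and C8, and partner B is `C[C:3](=[S:4])c1ccco1`, which bears C3 and S4, where does its transition state lie, and how high is its barrier?

The frontier orbitals open the answer. The calculation places the HOMO of partner A at -6.9 eV at B3LYP-D3(BJ)/def2-SVP and the LUMO of partner A at -2.3 eV at B3LYP-D3(BJ)/def2-SVP. On the other side stand the HOMO of partner B at -5.8 eV at B3LYP-D3(BJ)/def2-SVP and the LUMO of partner B at -2.4 eV at B3LYP-D3(BJ)/def2-SVP. Which of the two pairings of a filled with an empty orbital has the narrower gap? The gap from the HOMO of partner A to the LUMO of partner B at B3LYP-D3(BJ)/def2-SVP, 4.5 eV, is larger than the gap from the HOMO of partner B to the LUMO of partner A at B3LYP-D3(BJ)/def2-SVP, 3.5 eV.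

The step drawn here, read from left to right, is a hetero-Diels-Alder reaction of a diene with a thiocarbonyl compound.

Now the structures. Partner A is a chain of four carbons, C8, C6, C7 and C2, with C8-C6 and C7-C2 drawn as double bonds, and its aldehyde group stands on C6. Partner B has a double bond C3-S4, and C3 carries a methyl group and a furan ring. Two bonds form, C8-C3 and C2-S4, and they close a six-membered ring of C3, C8, C6, C7, C2 and S4. C8-C6, C7-C2 and C3-S4 each drop to a single bond, and C6-C7 rises to a double bond.

How long are the two new bonds at the saddle point, and how far has each come there? The optimised structure has a single imaginary frequency of 382i cm-1 and 2.38 Å for C8-C3 and 2.37 Å for C2-S4 at the transition state. The bond orders are of Wiberg's kind, in the IAO basis and the charges are IAO charges, at B3LYP-D3(BJ)/def2-SVP. The bond order of C8-C3 at the transition state, 0.29, is smaller than that of C2-S4, 0.42. Expressed as progress, C8-C3 stands at 30% of its change in bond order at the transition state, and C2-S4 stands at 43% of its change in bond order.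

What of the bonds already present? Along the carbon chain of partner A the calculation has C8-C6 with a bond order of 1.49, C7-C2 with a bond order of 1.48 and C6-C7 with a bond order of 1.29. The bond between carbon and sulfur in partner B appears as C3-S4 with a bond order of 1.40.

Where between the two ends does the saddle point lie? The two forming bonds have made 37% of their change in bond order on average, and the saddle point is early. Does the path pass through an intermediate stage? Along the path the bonds change in one stage.

Which partner gives electrons? Partner A has given up 0.06 e of charge at the transition state, and partner B has taken up 0.06 e of charge at the transition state.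

Energies come next. Unless the sentence names something else, read every energy as electronic energy with zero-point energy at ωB97M-V/def2-TZVP on geometries from B3LYP-D3(BJ)/def2-SVP in the gas phase and every barrier as measured from the separated molecules. What does it cost to bend each partner into shape? The electronic distortion energy of partner A at B3LYP-D3(BJ)/def2-SVP in the gas phase, 16.1 kcal/mol, is larger than that of partner B, 6.4 kcal/mol. Against this cost stands an electronic interaction energy of -15.7 kcal/mol between the two distorted partners at the transition state at B3LYP-D3(BJ)/def2-SVP in the gas phase.

How high is the barrier? The calculation arrives at a 13.5 kcal/mol barrier in electronic energy with zero-point energy above the separated molecules at ωB97M-V/def2-TZVP//B3LYP-D3(BJ)/def2-SVP in the gas phase.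

Where does the step end? The route to `C[C@]1(c2ccco2)CC(C=O)=CCS1` closes with a reaction energy that comes to -37.5 kcal/mol in electronic energy with zero-point energy between the separate, relaxed molecules of the two sides at ωB97M-V/def2-TZVP//B3LYP-D3(BJ)/def2-SVP in the gas phase. This step's numbers are for its exo transition state.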